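Which bonds change in `C[C@@H](c1cccc(C#N)c1)[CH:2]=[O+:9][BH3-:7]>>C[C@@H](c1cccc(C#N)c1)[CH2:2][O:9][BH2:7]`, and what does each end of the step look like?

The bond to be made is H7-C2, and the bond to be broken is B7-H7. The step drawn here, read from left to right, is a hydride shift from boron to carbon in the Lewis adduct of a borane and a carbonyl compound. Let us take the left side slowly. In `[BH3-:7][O+:9]=[CH:2][C@@H](C)c1cccc(C#N)c1`, C2 is the carbon of the carbonyl group: it carries one hydrogen, a double bond to O9, and a bond to the neighbouring stereocentre. That stereocentre bears a methyl group, a hydrogen and a benzene ring, and the ring has a cyano group meta to the point of attachment. O9 is joined to B7, with a formal positive charge on O9 and a formal negative charge on B7. B7 carries three hydrogens, and H7 is one of them. Now the right side, `[BH2:7][O:9][CH2:2][C@@H](C)c1cccc(C#N)c1`. H7 has passed from B7 to C2, which now carries two hydrogens. C2-O9 drops to a single bond. B7 has two hydrogens left, and both formal charges are gone: O9 and B7 are neutral as drawn.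

The zero of every barrier is the reactant at its lowest located minimum; all barriers rest on electronic energies from B3LYP-D3(BJ)/def2-SVP; every structure stays as optimised in the gas phase; a solvent model changes the energy alone. The barrier of this step is 19.8 kcal/mol in a conductor-like polarizable continuum model of acetonitrile, 20.1 kcal/mol in the SMD (solvation model based on density) continuum model of acetonitrile, a shift of +0.3 kcal/mol with the change of model. Looking at all 257 counted steps of this class, the same change of model shifts the barrier by +0.6 kcal/mol in the median, and by +0.3 kcal/mol to +0.8 kcal/mol in eight of ten; this step is one of the counted; it lies at the lower edge of that span. When a further step of the class is taken up, add 0.6 kcal/mol to the value in the conductor-like model of acetonitrile, and the result estimates that step's barrier in the SMD model of acetonitrile; that estimate has a margin of 0.3 kcal/mol (so far does the span reach from its median); that margin is on the change of model alone. With this step's own numbers the rule reads 19.8 kcal/mol plus 0.6 kcal/mol, or 20.4 kcal/mol; the calculation in the SMD model of acetonitrile gives 20.1 kcal/mol, and that leaves 0.3 kcal/mol, inside the margin; the barrier in the conductor-like model of acetonitrile, left as it is, lies just as far from the value computed in the SMD model of acetonitrile, 0.3 kcal/mol.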